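How high is the barrier when one aromatic ring in this molecule turns past its neighbour? The case under discussion is this fused lactam: `O=[C:6]1N(Cc2cc(C(F)(F)F)cc(C(F)(F)F)c2)CCCOc2nc[n:4][c:7](-[c:1]3[c:2]([CH3:8])ccc[cH:5]3)[c:9]21`. Both geometries and energies come from the neural network potential OrbMol v2. The drawing holds a six-membered aromatic ring with a pair of nitrogens, N4 among them, fused at C9 to an eight-membered lactam. C6 is the carbonyl carbon attached to C9, and the ring oxygen sits on the other fusion carbon. The lactam nitrogen carries a benzyl group whose ring bears a pair of trifluoromethyl groups, and a chain of methylene groups runs from that nitrogen to the ring oxygen. The moving part is the single bond C1-C7, which joins a methylphenyl ring to the fused heteroaromatic ring. Start and end are drawn alike, with every bond kept. What happens here is the passage of two linked aromatic rings through a common plane. Around C1-C7, C5 bears a hydrogen, C2 bears a methyl group, N4 is bare and C9 belongs to a fused ring.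

The drawing leaves several matters open. Which neighbours meet during the passage, how far does the ring turn, and how near do the methyl hydrogen H8 and N4 come? At the transition state C2 faces N4 and C5 faces C9. A second flat form, C2 beside C9, was left out. The twist of one ring against the other moves from about 70° through 4° at the saddle to about 85°. The torsion angle C2-C1-C7-C9 is 174° in the transition state. At the transition state, where C2 meets N4, H8···N4 is down to 2.46 Å. On the opposite edge, the hydrogen H5 on C5 faces the carbonyl carbon. At the saddle point, where C5 meets C9, H5···C6 is down to 2.11 Å. The potential approximates ωB97M-V with def2-TZVPD.

Does the axis itself stretch during the passage, and does the phenyl ring tilt in its plane? C1-C7 goes from 1.49 Å in the first minimum to 1.51 Å at the saddle point and to 1.49 Å in the second minimum. The angle C5-C1-C7 reads 121° in the transition structure, against 119° in the first minimum and 120° in the second minimum.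

What, then, does the passage cost, and is the end level with the start? Gas-phase electronic energy is meant, counted from the first minimum, except where stated. The motion requires a climb of 12.8 kcal/mol in electronic energy to the saddle point. One starting conformer underlies the barrier. Thermal corrections turn this figure into a free energy barrier of 14.3 kcal/mol at 298 K (low modes treated after Grimme). The end lies 1.2 kcal/mol above the start in electronic energy. The free energy of the step at 298 K comes to 1.4 kcal/mol. The energy profile closes with a barrier of 11.6 kcal/mol in electronic energy for the way back.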